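`C[N+:8](=[CH2:3])[CH-:2][C:7](C(F)(F)F)=[C:10](C)[CH3:6]`

The bonds at stake are H6-C6 and H6-C3, as `C[N+:8](=[CH2:3])[CH-:2][C:7](C(F)(F)F)=[C:10](C)[CH3:6]>>C[N:8]([CH3:3])/[CH:2]=[C:7](/C(F)(F)F)[C:10](C)=[CH2:6]` draws them. As drawn, from left to right, this step is a [1,6] shift of hydrogen from a methyl group, cis to the dipole on the far carbon of the vinyl group, to the methylene end of a vinyl azomethine ylide, giving an N-methyl-1-aminodiene.

What does the reactant carry? In `[CH2:3]=[N+:8](C)[CH-:2][C:7](=[C:10](C)[CH3:6])C(F)(F)F`, N8 bears the formal positive charge, a methyl group, a double bond to the methylene carbon C3 and a single bond to C2. C2 bears one hydrogen and the formal negative charge, and it is joined to C7. C7 bears the trifluoromethyl group and a double bond to C10. C10 bears a methyl group and the methyl carbon C6, and H6 is one of the three hydrogens on C6.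

Between which atoms does the hydrogen pass? C6 and C3 are the two ends of the chain C3, N8, C2, C7, C10, C6. H6-C6 breaks and H6-C3 forms.

What is new in the product? In `[CH2:6]=[C:10](C)/[C:7](=[CH:2]\[N:8](C)[CH3:3])C(F)(F)F`, C3 is a methyl carbon bearing the former H6 and C6 is a methylene end. N8-C3 and C10-C7 each drop to a single bond, C7-C2 and C6-C10 each rise to a double bond, and both formal charges are gone.

Counted from the reactant at its lowest located minimum: electronic energies, gas phase, geometries from B3LYP-D3(BJ)/def2-SVP throughout. This step's barrier is 2.9 kcal/mol at B3LYP-D3(BJ)/def2-SVP and 5.8 kcal/mol at ωB97M-V/def2-TZVP: it moves by +2.9 kcal/mol. For that change the class's median is +2.3 kcal/mol over 127 steps computed alike; eight of ten lie between +1.2 kcal/mol and +3.3 kcal/mol; this step lies inside that span. What carries over to a next step computed alike is the barrier at B3LYP-D3(BJ)/def2-SVP plus the class's median, with an allowance of 1.1 kcal/mol, as an estimate of the barrier at ωB97M-V/def2-TZVP: no fewer than eight of ten counted steps lay within the allowance. Before anything is added, this step's two barriers stand 2.9 kcal/mol apart; the class's median added gives a sum of 5.2 kcal/mol, 0.6 kcal/mol away: within the allowance. This step is itself among the 127 steps counted.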